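The forecaster could see the structures and the list of bonds that change; it could see no number of the calculation. The step as drawn is `CC(=O)c1cccc(-[c:8]2[n:2][s:1][c:6](=O)[o:4]2)c1>>CC(=O)c1cccc([C:8]#[N+:2][S-:1])c1.O=[C:6]=[O:4]`. The drawn heterocycle is a five-membered ring. Its atoms run S1, N2, C8, O4, C6 and back to S1. A carbonyl oxygen stands on C6, and C8 bears a benzene ring with an acetyl group in the meta position. Two ring bonds break, C8-O4 and S1-C6, and the drawn products show a triple bond between C8 and N2 and a double bond between C6 and O4.

As drawn, from left to right, this step is a loss of carbon dioxide from a 1,3,4-oxathiazol-2-one to a nitrile sulfide.

How high should the barrier be? The forecaster reasoned that two sigma bonds would have to stretch at the same moment. It expected the growing triple bond at C8-N2 and the double-bond character at C6-O4 to repay part of that cost. The forecaster assumed that the acetyl group would exert only a mild inductive pull through the benzene ring. It judged that the substrate could be treated as the parent aryl compound.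

How long should the two breaking bonds be at the transition state? The forecaster reasoned that the sulfur-carbon bond would be long and weak and readily polarized toward sulfur. It thought that C8-O4 would carry partial double-bond character from the conjugation of the ring. It concluded that S1-C6 would have stretched the more and that C8-O4 would lag.

Where should the saddle point stand between the two ends? The forecaster reasoned that the stability of carbon dioxide would balance the fragility of the nitrile sulfide. It expected a transition state about midway.

Now the height. Energies are given in electronic energy at ωB97M-V/def2-TZVP//B3LYP-D3(BJ)/def2-SVP in the gas phase, unless something else is named, and a barrier is counted from the reactant at its lowest located minimum. Does a continuum around the molecule shift the climb? Going from the gas phase to the SMD (solvation model based on density) continuum model of toluene at B3LYP-D3(BJ)/def2-SVP, in electronic energy, moves the barrier, counted from the reactant at its lowest located minimum, by 1.0 kcal/mol, which counts as about the same. Going from the gas phase to the SMD (solvation model based on density) continuum model of acetonitrile at B3LYP-D3(BJ)/def2-SVP, in electronic energy, lowers the barrier, counted from the reactant at its lowest located minimum, by 1.8 kcal/mol. What of the choice of method on fixed structures? Keeping the structures of the saddle point and of the minima on both sides as B3LYP-D3(BJ)/def2-SVP gave them, the barrier in electronic energy above the reactant at its lowest located minimum in the gas phase is 34.7 kcal/mol at B3LYP-D3(BJ)/def2-SVP, 35.2 kcal/mol at B3LYP/6-31G(d), 35.1 kcal/mol at B3LYP-D3(BJ)/6-31G(d), 41.3 kcal/mol at ωB97X-D/def2-SVP and 42.3 kcal/mol at ωB97M-V/def2-TZVP. The blind forecast of 34.0 kcal/mol for the barrier in electronic energy above the reactant at its lowest located minimum at ωB97M-V/def2-TZVP//B3LYP-D3(BJ)/def2-SVP in the gas phase lies 8.3 kcal/mol under the calculated value.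

How do the two ends of the step compare? Between them the calculation places a reaction energy in electronic energy between the separate, relaxed molecules of the two sides at ωB97M-V/def2-TZVP//B3LYP-D3(BJ)/def2-SVP in the gas phase that comes to 22.5 kcal/mol.

Next, the lengths of the ring bonds that break. The optimised structures have C8-O4 at 1.37 Å at the reactant end of the path, and C8-O4 at 2.05 Å at the transition state. The forecast of 1.85 Å for C8-O4 is 0.20 Å shorter than the calculated value. On the other side of the ring stand S1-C6 at 1.79 Å at the reactant end of the path and S1-C6 at 2.20 Å at the transition state. The forecast of 2.35 Å for S1-C6 is 0.15 Å longer than the calculated value and counts as a hit.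

The last question concerns the bonding at the saddle point. By bond order is meant the Wiberg bond order in the IAO basis, by charge the IAO charge, at B3LYP-D3(BJ)/def2-SVP. The computed structure shows a C8-O4 bond order of 0.27 at the transition state and an S1-C6 bond order of 0.52. Beside them stand a C8-N2 bond order of 2.22 and a C6-O4 bond order of 1.54. Put on a common scale, C8-O4 stands at 74% of its change in bond order, and S1-C6 stands at 50% of its change in bond order. The forecast that S1-C6 would have stretched the more and that C8-O4 would lag does not hold: C8-O4 leads. On average the two breaking bonds stand at 62% of their change in bond order. The path runs in one stage. The blind forecast that the transition state would be central does not hold: the saddle point is late.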